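`O=C[C:2]#[C:1][CH2:9][O:7][CH:3]=[CH2:6]>>O=C[C:2]([CH2:6][CH:3]=[O:7])=[C:1]=[CH2:9]` Which carbon of the alkyne, the one next to the ether methylene group or the one that bears the aldehyde group, is most negative at the transition state of the three places on the path? As drawn, the reactant is a vinyl ether whose oxygen is tied through a methylene group to an alkyne, and the alkyne ends in an aldehyde group. The product is an allene that bears two aldehyde groups. C6-C2 forms, O7-C9 breaks, and the reacting atoms close a ring of six atoms at the transition state.

In e, and in the order reactant end of the path, transition state, product end, the labelled atoms bear these IAO charges, at B3LYP-D3(BJ)/def2-SVP: C6 -0.39, -0.32, -0.29; C3 0.07, 0.14, 0.27; O7 -0.32, -0.31, -0.36; C9 -0.05, -0.07, -0.32; C1 0.00, -0.15, 0.07; C2 -0.08, -0.07, -0.08. C1 is the alkyne carbon joined to the ether methylene group, and it is the middle carbon of the allene in the product; at the transition state C1 is more negative than at the reactant end of the path, by 0.15 e, and than at the product end, by 0.22 e.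

Bond by bond, the Wiberg order (IAO basis, at B3LYP-D3(BJ)/def2-SVP) at the reactant end of the path, the transition state, the product end: C6-C2 0.00, 0.42, 0.98; O7-C9 0.95, 0.80, 0.00; C3-O7 1.07, 1.24, 1.94; C9-C1 1.05, 1.16, 2.00; C6-C3 1.87, 1.49, 0.98; C1-C2 2.72, 2.20, 1.78. C6-C2 joins the methylene end of the vinyl group to the alkyne carbon that bears the aldehyde group, and O7-C9 is the link from the ether oxygen to its methylene group; at the transition state C6-C2, which forms, has gone through 42% of its change in bond order, the most among the bonds that form or break, and O7-C9, which breaks, through 16%, the least. The synchronicity at the transition state is 0.54: it is counted only over the bonds that form or break (C6-C2 and O7-C9), not over those that only change their order, and 1 would mean that all of them have gone through the same share of their change in bond order. The Wiberg orders of an atom's own changing bonds, summed at the reactant end of the path, then at the transition state, then at the product end: C1 (C9-C1 and C1-C2): 3.77, 3.36, 3.78, with its lowest value at the transition state. Lowest at the transition state, by 0.10 or more against both ends, in 95, neither lowest nor highest by that much in 5, highest in 0: that is how the sum of the orders of an atom's changing bonds stands in every 100 labelled atoms, in the steps computed for this set as this one was, that have two or more such bonds and are more negative at the transition state than at either end of the path; C1 is among the 95 with the lowest sum at the transition state. For the passage of the vinyl ether through the ring of six atoms to the allene, the calculation gives a 26.0 kcal/mol barrier in electronic energy above the reactant at its lowest located minimum at ωB97M-V/def2-TZVP//B3LYP-D3(BJ)/def2-SVP in the gas phase.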